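Here is the step as drawn: `c12c(cccc1)cc(c(c2)OC)C(N(c1[c:7]cc(cc1O)Cl)C[CH:3]=[CH2:4])=O>>c12cc(C(=O)N3c4[c:7](cc(cc4O)Cl)[CH2:4][CH:3]C3)c(OC)cc1cccc2`. One bond has to be made, C4-C7, and none has to break; C4-C3 turns into a single bond. The change drawn is a closure of a six-membered ring by an aryl radical at an allyl group.

Now look at the atoms that react. What sits on C7? In the reactant it is a ring carbon of the aryl group; it carries the radical and bears no hydrogen. Its neighbour in that ring bears the amide nitrogen, and the same ring holds a hydroxyl group and a chlorine. And the alkene side? C4 is the terminal methylene of the allyl group, C3 is its inner carbon, and the allyl group hangs on that same nitrogen. The nitrogen also bears the carbonyl group, which joins a naphthalene ring with a methoxy group. In the product C3 carries the radical, and C4 is a methylene bonded to C7.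

You have two questions about geometry: how close do C4 and C7 come at the transition state, and how long is C4-C3 there? Take the reactant side, which has C4-C3 measuring 1.32 Å at the path's start. The transition state shows C4-C7 at 2.33 Å at the saddle point, with C4-C3 of length 1.35 Å in the transition structure. On the product side you find C4-C7 measuring 1.51 Å at the path's product end, with C4-C3 of length 1.49 Å at the product end.

How high is the climb? Now the energies: the zero is the reactant-side minimum, with gas-phase electronic energy. A neural network potential named OrbMol v2 produced the energies and geometries. For this ring closure the computation finds a barrier of 4.4 kcal/mol. And where does the step finish? You arrive at a -38.9 kcal/mol reaction energy between the path's two minima. The path began from a single initial conformer. The potential was fitted to ωB97M-V/def2-TZVPD.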